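Notes to self on a shift of an aminooxy group, read off the drawing: `C[CH:3]([O:9]N)[C:4](C)=[C:1]=N>>[H]/N=[C:1]([O:9]N)/[C:4](C)=[CH:3]\C`.

What sits where in the reactant `C[C:4](=[C:1]=N)[CH:3](C)[O:9]N`. C3 is a saturated carbon carrying one hydrogen, a methyl group and O9, and O9 carries an amino group. C3 is bonded to C4, which has its own methyl group and is drawn with a double bond to C1. C1 is drawn with a second double bond to a nitrogen that bears one hydrogen, so C1 is the middle atom of a cumulated unit. In the product `[H]/N=[C:1]([O:9]N)/[C:4](C)=[CH:3]\C` the same skeleton is there, but O9 sits on C1.

Bookkeeping of bonds. C3-O9 breaks. C1-O9 forms. C4-C3 rises to a double bond. C1-C4 drops to a single bond. The carbon-nitrogen double bond at C1 is drawn double on both sides. The reacting atoms C3, C4, C1 and O9 make a ring of four atoms at the transition state, with O9 opposite C4.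

What would one say from the structures alone? The forecaster pictured O9 bridging the two carbons with C4 as the hinge. It reasoned that the cumulated carbon would attract the oxygen, and that the amino group would make that oxygen only a moderate nucleophile. The forecaster argued that the methyl group on the saturated carbon should support positive character there, and that the nitrogen should take up negative character. The forecaster concluded that the old carbon-oxygen bond should be further gone than the new one is made, and it expected the old contact to be the slightly longer of the two. For the barrier, the forecaster thought that a four-membered cyclic shift of this kind should be costly in orbital terms, and that the polar character and the driving force should bring the cost down somewhat.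

Now the saddle point itself, distances to begin with. For the two contacts to oxygen the calculation gives this comparison: C3-O9 at the transition state, 2.19 Å, and C1-O9, 2.18 Å, are about the same. On the breaking contact: the blind forecast of 2.12 Å for C3-O9 at the transition state is 0.07 Å shorter than the calculated value and counts as a hit. On the forming contact: the forecast of 2.05 Å for C1-O9 is 0.13 Å shorter than the calculated value and counts as a hit.

Distances alone do not tell how far a bond has changed. A convention before going on: by bond order is meant the Wiberg bond order in the IAO basis, by charge the IAO charge, at B3LYP-D3(BJ)/def2-SVP on the data set's geometries. The calculation gives a bond order of 0.34 for C3-O9 at the transition state and a bond order of 0.28 for C1-O9. Turned into shares of the change between the two sides: C3-O9 has made 65% of its change in bond order, and C1-O9 has made 27% of its change in bond order. On the two changing bonds: the blind forecast that C3-O9 would be further along than C1-O9 at the transition state holds: at the transition state, C1-O9 is less advanced than C3-O9. The carbon backbone of the ring shows a bond order of 1.41 for C4-C3 at the transition state and a bond order of 1.37 for C1-C4. Where does that place the saddle point as a whole? On average the two forming and breaking bonds stand at 46% of their change in bond order, and the saddle point is central.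

How is the charge spread over the ring? The calculation gives a charge of -0.47 e on O9 at the transition state, next to a charge of 0.01 e on C3 and a charge of 0.28 e on C1.

Energies come only now. Convention: energies are given in electronic energy at B3LYP-D3/TZVP in the gas phase, unless something else is named, and a barrier is counted from the reactant as the data set optimised it on its own. The saddle point and the energies, at B3LYP-D3/TZVP, come from the RGD1 data set, which assigned the saddle point to this reaction with a trained classifier and reports no path followed from it at a DFT level; ours, on the data set's geometries, are the bond orders and charges, at B3LYP-D3(BJ)/def2-SVP. The data set lists this step in the opposite direction: the side told here as the reactant is the one that it lists as the product, and the barrier told here is counted from the data set's own energies of the saddle point and of that side.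

How high is the climb? The calculation gives a 40.6 kcal/mol barrier in electronic energy at B3LYP-D3/TZVP in the gas phase (above the reactant as the data set optimised it on its own). On the barrier: the blind forecast of 37.0 kcal/mol for the barrier in electronic energy at B3LYP-D3/TZVP in the gas phase (above the reactant as the data set optimised it on its own) lies 3.6 kcal/mol under the calculated value.

How do the two sides compare? The calculation gives a -19.7 kcal/mol reaction energy in electronic energy at B3LYP-D3/TZVP in the gas phase (between the molecules of the two sides, each as the data set optimised it on its own). For the way back the calculation gives a 60.2 kcal/mol reverse barrier in electronic energy at B3LYP-D3/TZVP in the gas phase (above the product as the data set optimised it on its own).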